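The bonds to track in `CC(=O)c1ccc([C@:6]2(C(F)(F)F)[CH2:9][C:4](=O)[O:8]2)cc1>>CC(=O)c1ccc([C:6](C(F)(F)F)=[CH2:9])cc1.O=[C:4]=[O:8]` are C9-C4 and C6-O8, and both of them break. C9-C6 rises to a double bond and O8-C4 rises to a double bond. The drawn ring holds four atoms: C6, C9, C4 and O8. C6 carries the trifluoromethyl group and the aryl ring with its acetyl group, C9 is the methylene carbon, and C4 is the carbonyl carbon. On the right, C4 and O8 leave as carbon dioxide, and C6 and C9 stay behind as the alkene carbons of `C=C(c1ccc(C(C)=O)cc1)C(F)(F)F`.

The step drawn here, read from left to right, is a loss of carbon dioxide from a beta-lactone ([2+2] cycloreversion to an alkene).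

The saddle point and the minima on both sides were optimised at B3LYP-D3(BJ)/def2-SVP, and every other level here is a single point on those geometries. Open for now: how high is the barrier at the geometry's own level, what is the energy of the step from end to end, and how far do these numbers shift at the other levels?

What follows is electronic energy at B3LYP-D3(BJ)/def2-SVP in the gas phase wherever nothing else is named, with each barrier counted from the reactant at its lowest located minimum. The calculation arrives at a barrier in electronic energy above the reactant at its lowest located minimum at B3LYP-D3(BJ)/def2-SVP in the gas phase that comes to 38.5 kcal/mol. For the whole step it has a -10.4 kcal/mol reaction energy in electronic energy between the separate, relaxed molecules of the two sides at B3LYP-D3(BJ)/def2-SVP in the gas phase.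

Now the other levels, one at a time, with PBE0-D3(BJ)/def2-TZVP up next. How high is the barrier there? That single point yields a barrier in electronic energy above the reactant at its lowest located minimum at PBE0-D3(BJ)/def2-TZVP//B3LYP-D3(BJ)/def2-SVP in the gas phase that comes to 41.7 kcal/mol. For the step as a whole there is a -8.2 kcal/mol reaction energy in electronic energy between the separate, relaxed molecules of the two sides at PBE0-D3(BJ)/def2-TZVP//B3LYP-D3(BJ)/def2-SVP in the gas phase. In electronic energy in the gas phase, the change from B3LYP-D3(BJ)/def2-SVP to PBE0-D3(BJ)/def2-TZVP//B3LYP-D3(BJ)/def2-SVP raises the barrier, counted from the reactant at its lowest located minimum, by 3.2 kcal/mol.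

Then comes ωB97M-V/def2-TZVP, again as a single point on the same optimised structures. What are the barrier and the reaction energy here? This single point brings a barrier in electronic energy above the reactant at its lowest located minimum at ωB97M-V/def2-TZVP//B3LYP-D3(BJ)/def2-SVP in the gas phase that comes to 46.6 kcal/mol. The step as a whole carries a -9.2 kcal/mol reaction energy in electronic energy between the separate, relaxed molecules of the two sides at ωB97M-V/def2-TZVP//B3LYP-D3(BJ)/def2-SVP in the gas phase. In electronic energy in the gas phase, the change from B3LYP-D3(BJ)/def2-SVP to ωB97M-V/def2-TZVP//B3LYP-D3(BJ)/def2-SVP raises the barrier, counted from the reactant at its lowest located minimum, by 8.1 kcal/mol.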